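`CCC(C)(C)[C:6]#[CH:8].C[BH:7]C`

Let us begin at the board with what the drawing gives us. C6 is the inner carbon of the triple bond, and it carries a quaternary carbon with two methyl groups and an ethyl group on it. C8 is the terminal carbon of that triple bond and holds one hydrogen. B7 carries two methyl groups and the hydrogen H7. Written out, the step is `CCC(C)(C)[C:6]#[CH:8].C[BH:7]C>>CCC(C)(C)[C:6](=[CH2:8])[B:7](C)C`.

As drawn, from left to right, this step is a hydroboration of an alkyne by a free monomeric borane, boron and hydrogen adding to one side over four centres.

Reading the labels, we see B7 land on the inner carbon C6, beside the quaternary carbon, while H7 goes to the terminal carbon C8. Two bonds form, C6-B7 and C8-H7, and one breaks, B7-H7.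

The forecaster reasoned that boron beside the quaternary carbon would raise the barrier somewhat. The forecaster reasoned that the boron-carbon interaction would be strong and would set in early, so the transition state should come early. It reasoned that B7-H7 would begin to lengthen before C8-H7 had any real strength, so B7-H7 should change before C8-H7. The forecaster pictured a single four-centre transition state, so the path should run smoothly in one stage.

Before any energy goes on the board, we agree on terms: unless something else is named, an energy here is an electronic energy at B3LYP-D3(BJ)/def2-SVP in the gas phase, and a barrier is counted from the complex of the two partners. For the bonds, bond orders are Wiberg bond orders in the IAO basis.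

Now we follow the path from the reactant end, with our eyes on C6-B7, C8-H7 and B7-H7. At 2% of the stretch of the path in which the bonds change the electronic energy at B3LYP-D3(BJ)/def2-SVP in the gas phase is 3.7 kcal/mol above the complex of the two partners, with C6-B7 at 2.45 Å (bond order 0.16), C8-H7 at 2.37 Å (0.01), B7-H7 at 1.22 Å (0.94).

Where does the transition state lie? The transition state comes at 39% of the stretch of the path in which the bonds change. The blind forecast that the transition state would be early holds: the three forming and breaking bonds have made 21% of their change in bond order at the transition state, on average: by that measure (under 40% early, over 60% late) it is early; where it lies on the way, in per cent of the stretch, is another measure.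

How high is the climb to it? It comes out as a barrier of 7.1 kcal/mol in electronic energy above the complex of the two partners at ωB97M-V/def2-TZVP//B3LYP-D3(BJ)/def2-SVP in the gas phase. Beside it stands a barrier of 7.0 kcal/mol in electronic energy above the complex of the two partners at B3LYP-D3(BJ)/def2-SVP in the gas phase. The blind forecast of 10.0 kcal/mol for the barrier in electronic energy above the complex of the two partners at B3LYP-D3(BJ)/def2-SVP in the gas phase was 3.0 kcal/mol too high.

Do the bonds change together or one after the other? Along the path C6-B7 changes before C8-H7. As to the two bonds at H7, the blind forecast that B7-H7 would change before C8-H7 along the path stays open: the calculation does not settle it.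

Which of the two new bonds stands further along at the transition state? At the transition state, C8-H7 is less advanced than C6-B7.

In how many stages does the path run? The blind forecast that the path would run in one stage holds: the path runs in one stage.

Beyond the transition state, the atoms to watch are still C6, C8, B7 and H7. At 76% of the stretch of the path in which the bonds change the electronic energy at B3LYP-D3(BJ)/def2-SVP in the gas phase is 11.7 kcal/mol below the complex of the two partners, with C6-B7 at 1.58 Å (bond order 0.88), C8-H7 at 1.17 Å (0.72), B7-H7 at 1.60 Å (0.20). The point at 76% of that stretch is not the path's end: its energy stands 31.0 kcal/mol above the minimum at the product end of the path. The calculation gives a reaction energy of -42.7 kcal/mol in electronic energy between the minima at the two ends of the path at B3LYP-D3(BJ)/def2-SVP in the gas phase.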